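Which bonds are made and changed in `O=[C:2]=[CH:3]/[CH:5]=[C:4](/F)[CH:7]=[CH2:6]>>O=[C:2]1[CH2:6][CH:7]=[C:4](F)[CH:5]=[CH:3]1`, and what barrier does the step carry? The step drawn here, read from left to right, is a six-electron ring closure of a dienylketene to a cyclohexa-2,4-dienone. C2-C6 has to be made, and no bond has to be broken outright; C2-C3, C5-C4 and C7-C6 each drops to a single bond, while C3-C5 and C4-C7 each rises to a double bond. In the reactant, C2 is the central ketene carbon, doubly bonded to oxygen and to C3, and it bears no hydrogen. C6 is the methylene end of the chain, doubly bonded to C7. C4 carries the fluorine, and C3 and C7 stand cis across the C5-C4 double bond. The product has a new ring of six carbons, closed by C2-C6: C2 is a ring carbonyl carbon, and C6 is a ring methylene group. Geometries from B3LYP-D3(BJ)/def2-SVP; on them electronic energies in the gas phase, barriers from the reactant at its lowest located minimum. 16.9 kcal/mol at M06-2X/def2-TZVP, 16.1 kcal/mol at ωB97M-V/def2-TZVP: this step's barrier moves by -0.8 kcal/mol between the two. Its class, 115 steps computed alike, has a median of -0.7 kcal/mol for that change, with eight of ten from -1.1 kcal/mol to -0.4 kcal/mol: this step lies inside that span. What carries over to a next step computed alike is the barrier at M06-2X/def2-TZVP plus the class's median, with an allowance of 0.4 kcal/mol, as an estimate of the barrier at ωB97M-V/def2-TZVP: the sum lay that near in eight of ten or more of the steps counted. If nothing is added, this step's barrier at M06-2X/def2-TZVP is 0.8 kcal/mol off the one at ωB97M-V/def2-TZVP; with the median added the sum reads 16.2 kcal/mol and misses by 0.1 kcal/mol: within the allowance. The 115 steps counted include this step.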